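`N#CC[N:2]=[N+:1]=[N-:8].C[C:6](C#N)=[CH2:9]>>C[C@:6]1(C#N)[N:8]=[N:1][N:2](CC#N)[CH2:9]1`

`N#CC[N:2]=[N+:1]=[N-:8].C[C:6](C)=[CH2:9]>>C[C:6]1(C)[N:8]=[N:1][N:2](CC#N)[CH2:9]1`

The two reactions shown share their class: either one, taken from left to right as drawn, is a 1,3-dipolar cycloaddition of an azide to an alkene.

The left-hand side of both reactions holds the same azide: a chain of three nitrogen atoms, N2, N1 and N8, with a positive formal charge on N1, a negative formal charge on N8 and a cyanomethyl group on N2. Beside it stands an alkene whose double bond C9-C6 joins a methylene end, C9, to a carbon without hydrogen, C6, and C6 bears a methyl group in both members. The right-hand side of each reaction is one neutral molecule with a ring of five atoms: N2, N1, N8, C6 and C9. Two bonds form, N2-C9 and N8-C6. C9-C6 drops to a single bond, and N2-N1 drops to a single bond. The one group that is changed is the second substituent on C6: a cyano group in the cyano member, a methyl group in the methyl member. This group sits on C6, an atom whose bonds change, on both sides of the reaction: on the left on the alkene carbon bonded to C9, on the right on the ring carbon bonded to C9 and N8.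

Reaction energies are ranked with their signs, the more negative being the lower, and not ranked at 1.0 kcal/mol or less apart; the four reaction energies are electronic energies, computed for the gas phase; for both members the reaction energy is taken between the separate, relaxed molecules of the two sides, right-hand side less left-hand side; the four numbers rest on the structures optimised at B3LYP-D3(BJ)/def2-SVP.

The cyano member has a reaction energy of -24.9 kcal/mol at B3LYP-D3(BJ)/def2-SVP, the methyl member one of -31.8 kcal/mol; the difference comes to 6.9 kcal/mol, and the lower value belongs to the methyl member.

At ωB97M-V/def2-TZVP, -28.6 kcal/mol is computed as the reaction energy of the cyano member, -35.1 kcal/mol as that of the methyl member; the difference comes to 6.5 kcal/mol, and the lower value belongs to the methyl member.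

The difference, the methyl member's reaction energy less the cyano member's, is itself a reaction energy: that of a formal exchange, the methyl member's reaction run forwards and the cyano member's run backwards.

Between B3LYP-D3(BJ)/def2-SVP and ωB97M-V/def2-TZVP the shifts in reaction energy are -3.7 kcal/mol for the cyano member, -3.3 kcal/mol for the methyl member: the difference goes from -6.9 kcal/mol to -6.5 kcal/mol, a change of 0.4 kcal/mol.

For 490 pairs from 505 reactions of the class, 0.4 kcal/mol is the median size of a difference's change, 2.9 kcal/mol that of a reaction energy's shift; in eight pairs out of ten the change is 0.9 kcal/mol or less; of 350 pairs with a lower member at B3LYP-D3(BJ)/def2-SVP, that member is still the lower at ωB97M-V/def2-TZVP in 297, the other one in 3, and the call is too close in 50; this pair was itself counted.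

Given a further pair from this class, the difference at B3LYP-D3(BJ)/def2-SVP serves as the estimate at ωB97M-V/def2-TZVP, to within 0.9 kcal/mol eight times out of ten; of the 350 ranked pairs the ranking survives in 297; single reaction energies are shifted at least twice as much, 2.9 kcal/mol against 0.4 kcal/mol in the median; the accuracy of either level is not what these counts test.

Carried over unchanged, this pair's difference would be off by 0.4 kcal/mol, within the 0.9 kcal/mol allowed; and the methyl member keeps the lower reaction energy from B3LYP-D3(BJ)/def2-SVP to ωB97M-V/def2-TZVP.

How often such an estimate holds was counted on some computed cases of the class; for further cases it may hold less often.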